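`C[C:8]1=[C:6](Cl)[C:10](=O)[C:1](=[O:7])[N:2]1C>>C/[C:8]([C:6](Cl)=[C:10]=O)=[N:2]\C.[C-:1]#[O+:7]`

`C[C:8]1=[C:6](C(F)(F)F)[C:10](=[O:4])[C:1](=[O:7])[N:2]1C>>C/[C:8]([C:6](C(F)(F)F)=[C:10]=[O:4])=[N:2]\C.[C-:1]#[O+:7]`

One class holds both reactions shown: taken from left to right as drawn, either one is a loss of carbon monoxide from a pyrrole-2,3-dione to an imidoylketene.

In the chloro member and the trifluoromethyl member alike, the left-hand side is one molecule: a five-membered ring of N2, C1, C10, C6 and C8, with a double bond between C6 and C8 and a carbonyl group at each of C1 and C10. The right-hand side is two molecules in both: an open-chain imidoylketene and carbon monoxide. Two bonds break, N2-C1 and C1-C10, and the ring is gone. C1 and its oxygen O7 make up the carbon monoxide, with C1-O7 drawn as a triple bond. In the open chain, N2-C8 rises to a double bond, the imine, and C10-C6 rises to a double bond, the ketene end, while C6-C8 drops to a single bond. The one group that is changed is the substituent on C6: a chloro group in the chloro member, a trifluoromethyl group in the trifluoromethyl member. That group is attached to C6, an atom whose bonds change, on the left-hand side in the ring and on the right-hand side between the imine carbon C8 and the ketene carbon C10. The carbon monoxide holds no part of it.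

A reaction energy is, for both members, the difference between the separate, relaxed molecules of the two sides, left-hand side subtracted from right-hand side; neither kind of energy has structures of its own: structures and harmonic frequencies are those of B3LYP-D3(BJ)/def2-SVP; neither the level nor the medium changes: each number is a reaction energy at B3LYP-D3(BJ)/def2-SVP in the gas phase; lower means further towards the negative; at 1.0 kcal/mol or less apart, two reaction energies are too close to call; each free energy is that of ideal gases at 1 atm and 298.15 K; where one molecule becomes two, vibration is traded for the free motion of a further molecule, and the entropy so gained puts the reaction energy in free energy below the electronic one.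

For the reaction energy in electronic energy the calculation returns 47.3 kcal/mol for the chloro member and 43.0 kcal/mol for the trifluoromethyl member; the difference comes to 4.3 kcal/mol, and the lower value belongs to the trifluoromethyl member.

In free energy the chloro member shows a reaction energy of 30.6 kcal/mol, the trifluoromethyl member one of 27.4 kcal/mol; the difference comes to 3.2 kcal/mol, and the lower value belongs to the trifluoromethyl member.

The difference, the trifluoromethyl member's reaction energy less the chloro member's, is itself a reaction energy: that of a formal exchange, the trifluoromethyl member's reaction run forwards and the chloro member's run backwards.

As the kind of energy changes, the chloro member's reaction energy shifts by -16.7 kcal/mol, the trifluoromethyl member's by -15.6 kcal/mol; the difference between the two changes by 1.1 kcal/mol, from -4.3 kcal/mol to -3.2 kcal/mol.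

Within the class (202 counted pairs from 139 reactions), one reaction energy shifts by 16.5 kcal/mol and a pair's difference by 0.4 kcal/mol (median sizes); in eight pairs out of ten the difference changes by 0.8 kcal/mol at most; a lower member is named in electronic energy in 150 pairs; in free energy that member stays lower in 144, gives way in none, and the call is too close in 6; that count includes this pair.

Given a further pair from this class, carry the difference in electronic energy over unchanged; eight times out of ten the difference in free energy lies within 0.8 kcal/mol of that; the lower member stays the lower in 144 of 150 pairs that can be ranked; one reaction energy alone shifts by 16.5 kcal/mol in the median, at least double the 0.4 kcal/mol of a difference; what is measured is the change of the kind of energy, not the error of the harmonic treatment.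

In this pair the difference changes by 1.1 kcal/mol, outside the rule's 0.8 kcal/mol; in electronic energy as in free energy, the lower reaction energy belongs to the trifluoromethyl member.

How often such an estimate holds was counted on some computed cases of the class; for further cases it may hold less often.

On the same geometries the more reliable ωB97M-V/def2-TZVP gives electronic reaction energies of +37.7 kcal/mol for the chloro member and +32.6 kcal/mol for the trifluoromethyl member.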